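A: Start with the groups gathered around the rhodium in this step. `[RhH:5]<-1(<-[P](C2CCCCC2)(C2CCCCC2)C2CCCCC2)(<-[C-]#[O+])(<-[C-:4]#[O+])<-[CH:3](=[CH2:1]1)[C@]1(C)[C@@H](CC2[C@@H](C=C[C@H](O)C=2C1)O)C(=C)C>>[Rh:5](<-[C-:4]#[O+])([C@H:3]([CH3:1])[C@]1(C)[C@H](C(C)=C)CC2[C@@H](C=C[C@H](O)C=2C1)O)(<-[C-]#[O+])<-[P](C1CCCCC1)(C1CCCCC1)C1CCCCC1`

B: At the start Rh5 carries tricyclohexylphosphine and two carbon monoxide ligands. A hydrogen, H5, also sits on the metal, and the terminal alkene C3-C1 is held side-on.

A: What carries that alkene?

B: C3 hangs from a ring carbon bearing a methyl group. That carbon belongs to a pair of fused six-membered rings, which also carry an isopropenyl branch and hydroxyl groups, all away from the metal.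

A: Where do the figures for this step come from?

B: A neural network potential named OrbMol v2 supplied both energies and geometries.

A: Which atoms take part?

B: As drawn, C1-H5 forms, and Rh5-H5 and Rh5-C1 break. What happens here is an insertion of an alkene into a rhodium-hydrogen bond that gives the branched alkyl. The drawing ends with a methyl group at C1 and with C3 on the rhodium.

A: The drawing leaves some things open. How does the alkene lie at the outset?

B: The alkene starts turned across the bond from Rh5 to H5 and must line up on the way.

A: And how many ligand arrangements entered the calculation?

B: One arrangement of the ligands was computed.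

A: Follow H5 along the path, then.

B: Rh5-H5 is 1.54 Å in the reactant form and 1.62 Å at the saddle point. C1-H5 is 1.54 Å in the transition structure and 1.09 Å in the product form.

A: What do the alkene carbons do?

B: At the transition state Rh5-C1 stands at 2.23 Å, and at the saddle point Rh5-C3 comes to 2.16 Å. C3-C1 moves from 1.39 Å in the reactant form to 1.44 Å at the transition state and to 1.54 Å in the product form.

A: What angles does the moving hydrogen make?

B: The angle C3-Rh5-H5 is 74° in the transition state, and the angle Rh5-H5-C1 is 90° in the transition state.

A: C4 is the labelled carbon monoxide on the metal. How does it respond?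

B: At the transition state Rh5-C4 reads 1.95 Å; it is 1.91 Å in the reactant form and 1.86 Å in the product form.

A: What stands behind the energies?

B: OrbMol v2 imitates ωB97M-V/def2-TZVPD, and a small network trained at that level on similar steps corrected the electronic energies.

A: Where does the moving hydrogen stand in that count?

B: Zero-point energy is missing from the electronic energies, while a hydrogen moves in this step.

A: Then give me the profile.

B: Energies are gas-phase electronic energy, counted from the starting form. The path climbs over an activation barrier of 21.2 kcal/mol. A single starting conformer underlies the barrier.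

A: And where does it finish?

B: The step ends 2.2 kcal/mol above its start, which leaves 19.0 kcal/mol for the reverse step.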